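How far along its path does the saddle point of this step lie, how does that position go with the reaction energy inside its class and from class to class, and does this step go with its class?

The groups on the reacting atoms can be read off the reaction as drawn, `C/[N:9]=[N+:2](\C)[N-:4]C(=O)C(F)(F)F.FC(F)[C:1]#[CH:8]>>C[N:9]1[N:2](C)[N:4](C(=O)C(F)(F)F)[CH:8]=[C:1]1C(F)F`. The azimine `C/[N:9]=[N+:2](\C)[N-:4]C(=O)C(F)(F)F` is a chain of three nitrogen atoms, N9, N2 and N4, with a group on each of them. N9 bears a methyl group, N2 bears another methyl group, and N4 bears a trifluoroacetyl group. The carbonyl carbon of that group is bonded directly to N4, and the trifluoromethyl group is attached to this carbonyl carbon. N9 is joined to N2 by a double bond, and N2 is joined to N4 by a single bond. N2 carries the formal positive charge and N4 the formal negative charge. The alkyne `[CH:8]#[C:1]C(F)F` has a carbon-carbon triple bond between C1 and C8. C1 bears a difluoromethyl group and C8 bears a hydrogen atom, so the two alkyne carbons differ in what they carry.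

The step drawn here, read from left to right, is a 1,3-dipolar cycloaddition of an azimine to an alkyne.

Two bonds form in this step, N9-C1 and N4-C8. The new bond N9-C1 joins the nitrogen with the methyl group to the carbon with the difluoromethyl group. The new bond N4-C8 joins the nitrogen with the trifluoroacetyl group to the carbon with the hydrogen atom. N9-N2 drops to a single bond, and C1-C8 drops to a double bond. No bond breaks in the drawn change. At the saddle point the reacting atoms N9, N2, N4, C8 and C1 form a ring of five atoms.

The product `C[N:9]1[C:1](C(F)F)=[CH:8][N:4](C(=O)C(F)(F)F)[N:2]1C` is drawn with no formal charges. Each group stays on its atom: the methyl groups on N9 and N2, the trifluoroacetyl group on N4, the hydrogen atom on C8 and the difluoromethyl group on C1. In the product N9 is bonded to N2, C1 and its methyl group, while N4 is bonded to N2, C8 and the carbonyl carbon. The one double bond of the drawn ring lies between C1 and C8.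

Counted from the complex of the two partners, the energies are electronic, at B3LYP-D3(BJ)/def2-SVP in the gas phase; how far a bond has come is measured by the share made of its change in Wiberg bond order from end to end of the path. This step's barrier is 14.4 kcal/mol and its reaction energy -51.5 kcal/mol. The saddle point in numbers: N9-C1 2.19 Å (bond order 0.32) and N4-C8 2.09 Å (bond order 0.34). The 158 steps of its class, computed alike, have a median of 30% for how far the two forming bonds have come at the saddle point, and eight of ten lie between 28% and 32%; here it is 31% on the mean: this step lies at the upper edge of that span. Halved at the median of their reaction energies, -51.5 kcal/mol, these steps show a median of 29% at the saddle points of the more downhill half and of 30% in the other half: in this class the two halves do not part clearly; this step is of the more downhill half. Over 87 classes computed alike the classes' saddle points lie at a median of 27% in the most downhill third of the classes, by their median reaction energies (-107.9 kcal/mol to -31.5 kcal/mol), of 39% in the middle third and of 51% in the third at the uphill end (-9.5 kcal/mol to +39.7 kcal/mol); this step's class, at -51.5 kcal/mol, stands in the first third; for related steps textbooks know this direction, the more downhill the earlier the saddle point, as the Hammond postulate.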